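Start with the groups on the reacting atoms, as drawn: `C[N+:8](C)([CH2-:7])[CH2:5][CH2:2]C1CCC1>>C[N:8](C)[CH3:7].C1CC([CH:2]=[CH2:5])C1`. As drawn, from left to right, this step is an alpha',beta elimination of a free ammonium ylide over five centres, the ylide carbon taking the beta hydrogen, giving an alkene and a tertiary amine. N8 is a quaternary nitrogen with the formal positive charge, and it bears two methyl groups, C7 and C5. C7 is a methylene carbon with the formal negative charge, and N8 is its only neighbouring heavy atom. The reactant is neutral overall, with its two formal charges on the adjacent atoms N8 and C7. C5 is a methylene carbon between N8 and C2. C2 carries H2, one further hydrogen and a cyclobutyl group, a saturated ring of four carbons joined to C2 through one ring carbon. One bond forms, H2-C7, and two bonds break, H2-C2 and C5-N8. The step gives two molecules. In trimethylamine, N8 is neutral and C7 is a methyl carbon holding the former H2. In vinylcyclobutane, C2-C5 rises to a double bond, C2 bears the ring and one hydrogen, and C5 is a terminal methylene. Geometries from B3LYP-D3(BJ)/def2-SVP; on them electronic energies in the gas phase, barriers from the reactant at its lowest located minimum. This step's barrier is 6.8 kcal/mol at B3LYP-D3(BJ)/def2-SVP and 7.8 kcal/mol at B3LYP-D3(BJ)/def2-TZVP: it moves by +1.0 kcal/mol. The moves of 35 steps computed alike in its class have the median +0.9 kcal/mol; between +0.4 kcal/mol and +1.4 kcal/mol fall eight of ten moves: this step lies inside that span. The B3LYP-D3(BJ)/def2-TZVP barrier of a next step computed alike is estimated from its B3LYP-D3(BJ)/def2-SVP barrier by adding the class's median, and 0.5 kcal/mol is the allowance: no fewer than eight of ten counted steps lay within the allowance. This step's own barriers, 6.8 kcal/mol at B3LYP-D3(BJ)/def2-SVP and 7.8 kcal/mol at B3LYP-D3(BJ)/def2-TZVP, differ by 1.0 kcal/mol; the sum with the median, 7.7 kcal/mol, is 0.1 kcal/mol off, within the allowance. This step is itself among the 35 steps counted.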